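Which bonds have to change in `CCC[C@@:4]1(C)[CH:9]=[CH:6][C:2]1=O>>CCC/[C:4](C)=[CH:9]\[CH:6]=[C:2]=O`? Read from the drawing, C2-C4 breaks. C6-C9 drops to a single bond. C9-C4 rises to a double bond, and C2-C6 rises to a double bond. The reactant holds a four-membered ring, and the product is an open chain. C4 carries a methyl and a propyl group on both sides of the arrow, and C2 keeps its oxygen. The step drawn here, read from left to right, is an electrocyclic ring opening of a cyclobutenone to a vinylketene.

A careful reader now asks what has to be pinned down. How high is the saddle point above the reactant? What does that height depend on: the kind of energy in which it is counted, or the level at which that energy is obtained? A figure needs both answers beside it. The setting, unless another is named: electronic energy, ωB97M-V/def2-TZVP//B3LYP-D3(BJ)/def2-SVP, the gas phase; a barrier is measured from the reactant at its lowest located minimum. The calculation finds a 31.4 kcal/mol barrier above the reactant at its lowest located minimum, in electronic energy at ωB97M-V/def2-TZVP//B3LYP-D3(BJ)/def2-SVP in the gas phase.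

That is one barrier. Is it the barrier? Bare electronic energy leaves out the vibrations of the molecule, so the next term has to be asked about. Zero-point energy is the energy of vibration that a molecule retains even in its lowest vibrational state. With that term counted, the calculation arrives at a 29.8 kcal/mol barrier above the reactant at its lowest located minimum, in electronic energy with zero-point energy at ωB97M-V/def2-TZVP//B3LYP-D3(BJ)/def2-SVP in the gas phase. What about enthalpy? Here the answer is a 29.8 kcal/mol barrier above the reactant at its lowest located minimum, in enthalpy at ωB97M-V/def2-TZVP//B3LYP-D3(BJ)/def2-SVP in the gas phase. Free energy comes next, with every mode treated as harmonic: the answer is a 29.5 kcal/mol barrier above the reactant at its lowest located minimum, in free energy (harmonic, 1 atm) at ωB97M-V/def2-TZVP//B3LYP-D3(BJ)/def2-SVP in the gas phase. Does the treatment of the low modes matter to that figure? Treated apart, they give a 29.7 kcal/mol barrier above the reactant at its lowest located minimum, in free energy (low modes after Grimme, 1 atm) at ωB97M-V/def2-TZVP//B3LYP-D3(BJ)/def2-SVP in the gas phase. And the standard state? The other choice yields a 29.5 kcal/mol barrier above the reactant at its lowest located minimum, in free energy (harmonic, 1 M) at ωB97M-V/def2-TZVP//B3LYP-D3(BJ)/def2-SVP in the gas phase. With the low modes treated apart, it yields a 29.7 kcal/mol barrier above the reactant at its lowest located minimum, in free energy (low modes after Grimme, 1 M) at ωB97M-V/def2-TZVP//B3LYP-D3(BJ)/def2-SVP in the gas phase.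

A sceptic asks whether these shifts belong to one level alone, and the geometry's own level can answer. There, the barrier, counted from the reactant at its lowest located minimum, falls by 1.6 kcal/mol when electronic energy with zero-point energy takes the place of electronic energy at B3LYP-D3(BJ)/def2-SVP in the gas phase. Likewise, the barrier, counted from the reactant at its lowest located minimum, falls by 1.6 kcal/mol when enthalpy takes the place of electronic energy at B3LYP-D3(BJ)/def2-SVP in the gas phase. For harmonic free energy, the barrier, counted from the reactant at its lowest located minimum, falls by 1.9 kcal/mol when free energy (harmonic, 1 atm) takes the place of electronic energy at B3LYP-D3(BJ)/def2-SVP in the gas phase. With the low modes treated apart, the barrier, counted from the reactant at its lowest located minimum, falls by 1.7 kcal/mol when free energy (low modes after Grimme, 1 atm) takes the place of electronic energy at B3LYP-D3(BJ)/def2-SVP in the gas phase. Under the other standard state, the barrier, counted from the reactant at its lowest located minimum, falls by 1.9 kcal/mol when free energy (harmonic, 1 M) takes the place of electronic energy at B3LYP-D3(BJ)/def2-SVP in the gas phase, and the barrier, counted from the reactant at its lowest located minimum, falls by 1.7 kcal/mol when free energy (low modes after Grimme, 1 M) takes the place of electronic energy at B3LYP-D3(BJ)/def2-SVP in the gas phase.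

Now keep the geometries and ask only about the method. On the geometries optimised at B3LYP-D3(BJ)/def2-SVP, the saddle point's and those of the minima on both sides, the barrier in electronic energy above the reactant at its lowest located minimum in the gas phase comes to 27.7 kcal/mol at B3LYP-D3(BJ)/def2-SVP, 26.4 kcal/mol at B3LYP-D3(BJ)/def2-TZVP, 30.4 kcal/mol at PBE0-D3(BJ)/def2-SVP, 32.1 kcal/mol at ωB97X-D/6-311+G(d,p) and 31.4 kcal/mol at ωB97M-V/def2-TZVP. Each of these can be set against the geometry's own level. Step by step, going from B3LYP-D3(BJ)/def2-SVP to B3LYP-D3(BJ)/def2-TZVP//B3LYP-D3(BJ)/def2-SVP, in electronic energy in the gas phase, lowers the barrier, counted from the reactant at its lowest located minimum, by 1.3 kcal/mol. For the remaining levels, going from B3LYP-D3(BJ)/def2-SVP to PBE0-D3(BJ)/def2-SVP//B3LYP-D3(BJ)/def2-SVP, in electronic energy in the gas phase, raises the barrier, counted from the reactant at its lowest located minimum, by 2.7 kcal/mol, and going from B3LYP-D3(BJ)/def2-SVP to ωB97X-D/6-311+G(d,p)//B3LYP-D3(BJ)/def2-SVP, in electronic energy in the gas phase, raises the barrier, counted from the reactant at its lowest located minimum, by 4.4 kcal/mol.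

Where does the step lead? The step shows a reaction energy of -7.0 kcal/mol between the minima at the two ends of the path, in electronic energy at B3LYP-D3(BJ)/def2-SVP in the gas phase. It also shows a reaction energy of -3.0 kcal/mol between the minima at the two ends of the path, in electronic energy at ωB97M-V/def2-TZVP//B3LYP-D3(BJ)/def2-SVP in the gas phase.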